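`COC/[CH:1]=[CH:4]/[CH:2]=[CH:9]/C.C[C:5]#[C:7]C#N`

Two substituted carbon chains meet in this case. In the open-chain reactant, the four-carbon unit C1, C4, C2, C9 carries a methoxymethyl group on C1 and a methyl group on C9, while C4 and C2 bear hydrogen alone. In the other reactant, the triple bond C5-C7 has a methyl group on C5 and a cyano group on C7.

As drawn, the step is `COC/[CH:1]=[CH:4]/[CH:2]=[CH:9]/C.C[C:5]#[C:7]C#N>>COC[C@H:1]1[CH:4]=[CH:2][C@@H:9](C)[C:5](C)=[C:7]1C#N`. The step drawn here, read from left to right, is a Diels-Alder reaction with an alkyne as the dienophile.

C9 meets C5 and C1 meets C7: the bonds C9-C5 and C1-C7 form, so a six-membered ring closes in the product. Within that ring, C9-C2 and C4-C1 drop to single bonds, C2-C4 rises to a double bond, and C5-C7, a triple bond in the reactant, is drawn as a double bond. At the saddle point the reacting atoms form a ring of six atoms.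

The saddle point and the minima on both sides were optimised at B3LYP-D3(BJ)/def2-SVP, and every other level discussed here is a single point on those geometries. How high is the barrier, and how far does the number differ from level to level? The discussion covers this one saddle point and nothing beyond it. For all that comes next, unless something else is named, an energy here is an electronic energy at B3LYP-D3(BJ)/def2-SVP in the gas phase and a barrier is counted from the separated molecules.

The first single point shares its name stem with the geometry's own level, and going from B3LYP-D3(BJ)/def2-SVP to B3LYP/6-31G(d)//B3LYP-D3(BJ)/def2-SVP, in electronic energy in the gas phase, raises the barrier, counted from the separated molecules, by 10.5 kcal/mol. The second brings another name and another basis set: going from B3LYP-D3(BJ)/def2-SVP to M06-2X/6-311+G(d,p)//B3LYP-D3(BJ)/def2-SVP, in electronic energy in the gas phase, raises the barrier, counted from the separated molecules, by 4.0 kcal/mol. The third keeps the basis set of the geometry's own level under another name, and going from B3LYP-D3(BJ)/def2-SVP to PBE0-D3(BJ)/def2-SVP//B3LYP-D3(BJ)/def2-SVP, in electronic energy in the gas phase, moves the barrier, counted from the separated molecules, by 0.9 kcal/mol: the two values count as about the same. The fourth again has a name and a basis set of its own: going from B3LYP-D3(BJ)/def2-SVP to ωB97M-V/def2-TZVP//B3LYP-D3(BJ)/def2-SVP, in electronic energy in the gas phase, raises the barrier, counted from the separated molecules, by 6.2 kcal/mol.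

Now the barriers themselves, taken in the same order. On the geometries optimised at B3LYP-D3(BJ)/def2-SVP, the saddle point's and those of the minima on both sides, the barrier in electronic energy above the separated molecules in the gas phase comes to 18.0 kcal/mol at B3LYP-D3(BJ)/def2-SVP, 28.5 kcal/mol at B3LYP/6-31G(d), 22.0 kcal/mol at M06-2X/6-311+G(d,p), 17.1 kcal/mol at PBE0-D3(BJ)/def2-SVP and 24.2 kcal/mol at ωB97M-V/def2-TZVP.

What separates the two sides of the step, from reactants to product, is a second question for the same levels. The geometry's own level places the step at a -60.6 kcal/mol reaction energy at B3LYP-D3(BJ)/def2-SVP in the gas phase, in electronic energy, between the separate, relaxed molecules of the two sides. The first single point returns a -49.3 kcal/mol reaction energy at B3LYP/6-31G(d)//B3LYP-D3(BJ)/def2-SVP in the gas phase, in electronic energy, between the separate, relaxed molecules of the two sides. From the second comes a -60.8 kcal/mol reaction energy at M06-2X/6-311+G(d,p)//B3LYP-D3(BJ)/def2-SVP in the gas phase, in electronic energy, between the separate, relaxed molecules of the two sides. The third single point returns a -69.9 kcal/mol reaction energy at PBE0-D3(BJ)/def2-SVP//B3LYP-D3(BJ)/def2-SVP in the gas phase, in electronic energy, between the separate, relaxed molecules of the two sides. The fourth closes the series with a -62.8 kcal/mol reaction energy at ωB97M-V/def2-TZVP//B3LYP-D3(BJ)/def2-SVP in the gas phase, in electronic energy, between the separate, relaxed molecules of the two sides.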